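How high is the barrier of this step at each of five levels of theory, and how far does each number differ from that of the level that supplied the geometry?

The groups on the reacting atoms can be read off the reaction as drawn, `C/[C:1](=[CH:9]/[C:5](c1cccc(F)c1)=[O:3])[O:8][CH:6]=O>>C[C:1](/[CH:9]=[C:5](/c1cccc(F)c1)[O:3][CH:6]=O)=[O:8]`. C1 bears a methyl group and O8, and O8 carries the formyl group through its carbon C6. C5 bears the fluorophenyl ring and the carbonyl oxygen O3. C9, with its one hydrogen, links C1 and C5. On the product side the formyl carbon C6 stands on O3: O3-C6 forms and O8-C6 breaks in the same step. C5-C9 rises to a double bond, and so does C1-O8, while O3-C5 and C9-C1 each drop to a single bond.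

As drawn, from left to right, this step is a 1,5-shift of an acyl group between the two oxygens of an enol ester of a 1,3-dicarbonyl compound.

The saddle point and the minima on both sides were optimised at B3LYP-D3(BJ)/def2-SVP in the gas phase, and every other level here is a single point on those geometries. What barrier does each level give, and what reaction energy? How far does each barrier lie from that of the geometry's own level?

Unless something else is named, an energy here is an electronic energy at B3LYP-D3(BJ)/def2-SVP in the gas phase, and a barrier is counted from the reactant at its lowest located minimum. The geometry's own level has a barrier of 10.4 kcal/mol in electronic energy above the reactant at its lowest located minimum at B3LYP-D3(BJ)/def2-SVP in the gas phase. The single points begin with a barrier of 9.5 kcal/mol in electronic energy above the reactant at its lowest located minimum at PBE0-D3(BJ)/def2-SVP//B3LYP-D3(BJ)/def2-SVP in the gas phase. Next comes a barrier of 13.4 kcal/mol in electronic energy above the reactant at its lowest located minimum at M06-2X/6-311+G(d,p)//B3LYP-D3(BJ)/def2-SVP in the gas phase. The remaining two single points bring a barrier of 11.8 kcal/mol in electronic energy above the reactant at its lowest located minimum at ωB97X-D/6-311+G(d,p)//B3LYP-D3(BJ)/def2-SVP in the gas phase and a barrier of 11.9 kcal/mol in electronic energy above the reactant at its lowest located minimum at ωB97X-D/def2-TZVP//B3LYP-D3(BJ)/def2-SVP in the gas phase.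

Now the two ends of the step. The calculation puts the two sides at a 0.4 kcal/mol reaction energy in electronic energy between the separate, relaxed molecules of the two sides at B3LYP-D3(BJ)/def2-SVP in the gas phase. The single points begin with a 0.5 kcal/mol reaction energy in electronic energy between the separate, relaxed molecules of the two sides at PBE0-D3(BJ)/def2-SVP//B3LYP-D3(BJ)/def2-SVP in the gas phase. Next comes a 0.4 kcal/mol reaction energy in electronic energy between the separate, relaxed molecules of the two sides at M06-2X/6-311+G(d,p)//B3LYP-D3(BJ)/def2-SVP in the gas phase. The remaining two bring a 0.5 kcal/mol reaction energy in electronic energy between the separate, relaxed molecules of the two sides at ωB97X-D/6-311+G(d,p)//B3LYP-D3(BJ)/def2-SVP in the gas phase and a 0.4 kcal/mol reaction energy in electronic energy between the separate, relaxed molecules of the two sides at ωB97X-D/def2-TZVP//B3LYP-D3(BJ)/def2-SVP in the gas phase.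

What remains is the distance of each barrier from the geometry's own level, in the same order. For the first single point, going from B3LYP-D3(BJ)/def2-SVP to PBE0-D3(BJ)/def2-SVP//B3LYP-D3(BJ)/def2-SVP, in electronic energy in the gas phase, moves the barrier, counted from the reactant at its lowest located minimum, by 0.9 kcal/mol, which counts as about the same. For the second, going from B3LYP-D3(BJ)/def2-SVP to M06-2X/6-311+G(d,p)//B3LYP-D3(BJ)/def2-SVP, in electronic energy in the gas phase, raises the barrier, counted from the reactant at its lowest located minimum, by 2.9 kcal/mol. For the third, going from B3LYP-D3(BJ)/def2-SVP to ωB97X-D/6-311+G(d,p)//B3LYP-D3(BJ)/def2-SVP, in electronic energy in the gas phase, raises the barrier, counted from the reactant at its lowest located minimum, by 1.4 kcal/mol. For the fourth, going from B3LYP-D3(BJ)/def2-SVP to ωB97X-D/def2-TZVP//B3LYP-D3(BJ)/def2-SVP, in electronic energy in the gas phase, raises the barrier, counted from the reactant at its lowest located minimum, by 1.4 kcal/mol.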